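How high is the barrier of this step, and what do the two reacting bonds look like at its top?

The reaction as drawn is `C(CCC)c1[c:5]([O-:8])c2c(c(OC)c1)occ2.c1([CH2:2][Br:1])ccc(cc1)F>>c12occc2[c:5](c(CCCC)cc1OC)[O:8][CH2:2]c1ccc(cc1)F.[Br-:1]`. As drawn, the step is an SN2 attack on an alkyl halide by an aryloxide. Call the aryloxide the substrate and the other reactant the fluorobenzyl bromide.

What has to change? O8-C2 forms and C2-Br1 breaks, and the drawing shows no other bond made or lost. O8 carries the formal negative charge and sits on the ring carbon C5. One neighbour of C5 bears the butyl group, and the other is a fusion carbon of the furan ring. C2 is a methylene carbon that holds Br1 and a benzene ring, with fluorine para to C2 on that ring.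

What must be known next? How long are the two bonds at the transition state, how much bonding does each have there, and which partner gives electrons?

A yardstick for the lengths comes from the two sides: the calculation finds C2-Br1 of length 1.98 Å in the path's first minimum and O8-C2 measuring 1.44 Å in the path's last minimum. Between those two pictures stands a structure with O8-C2 at 2.11 Å and C2-Br1 at 2.42 Å at the saddle point.

Lengths alone leave the bonding open. On that question, charges and Wiberg bond orders come from GFN2-xTB. The optimised saddle point carries O8-C2 with a bond order of 0.27 at the saddle and C2-Br1 with a bond order of 0.49.

What about the bond that joins O8 to the ring? C5-O8 is drawn single on both sides, so the drawing is silent on it. The computed structure has C5-O8 with a bond order of 1.31.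

Which way has charge moved between the partners? The substrate has given up charge at the saddle point, and the fluorobenzyl bromide has taken up charge at the transition state.

The height remains. Both geometries and energies are those of a neural network potential named OrbMol v2. Throughout, gas-phase electronic energy is meant, measured from the complex of both partners, where nothing else is named. For this step the calculation shows a 9.9 kcal/mol barrier. The path started from a single initial conformer. The potential imitates ωB97M-V/def2-TZVPD.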